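`[N-:4]=[N+:9]=[O:7].CC(=O)[C:8](C)=[CH2:5]>>CC(=O)[C@@:8]1(C)[N:4]=[N:9][O:7][CH2:5]1`

`[N-:4]=[N+:9]=[O:7].C[Si](C)(C)[C:8](C)=[CH2:5]>>C[Si](C)(C)[C@@:8]1(C)[N:4]=[N:9][O:7][CH2:5]1`

The two reactions shown share their class: either one, taken from left to right as drawn, is a 1,3-dipolar cycloaddition of nitrous oxide to an alkene.

Nitrous oxide is a partner on the left-hand side of both reactions, with N4 at one end, N9 in the middle and O7 at the other end, and in both the alkene has a methylene end, C5, double-bonded to C8. The left-hand side of the acetyl member and of the trimethylsilyl member holds two separate molecules; the right-hand side holds one molecule with a five-membered ring, running C8, N4, N9, O7, C5 and back to C8. The right-hand side has two bonds that the left-hand side lacks: O7-C5 forms at the methylene end, and N4-C8 forms at the other alkene carbon. C5-C8 drops to a single bond, and so does O7-N9. The formal charges on N4 and N9 are gone in the ring. The one group that is changed is on C8, an atom whose bonds change: an acetyl group, joined through its carbonyl carbon, in the acetyl member, and a trimethylsilyl group, joined through silicon, in the trimethylsilyl member. On the left-hand side that group is on a carbon of the double bond; on the right-hand side it is on the ring carbon bonded to N4.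

Structures are not part of the comparison: reactants and products are the gas-phase ones in both media; one definition serves both members: right-hand side less left-hand side, taken between the separate, relaxed molecules of the two sides; only the medium changes; the reaction energies stay electronic and at B3LYP-D3(BJ)/def2-SVP; a difference of 1.0 kcal/mol or less is too close to call; above that, the lower reaction energy is the more negative or less positive one.

The reaction energies in the gas phase are -4.7 kcal/mol (the acetyl member) and -8.8 kcal/mol (the trimethylsilyl member); the trimethylsilyl member's reaction energy is the lower of the two, by 4.1 kcal/mol.

The acetyl member has a reaction energy of -6.0 kcal/mol in a conductor-like polarizable continuum model of acetonitrile, the trimethylsilyl member one of -11.6 kcal/mol, so that the trimethylsilyl member lies 5.6 kcal/mol lower.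

Subtracting the acetyl member's reaction energy from the trimethylsilyl member's gives the energy of a formal exchange: the trimethylsilyl member's reaction forwards, the acetyl member's backwards.

Between the gas phase and the conductor-like model of acetonitrile the shifts in reaction energy are -1.3 kcal/mol for the acetyl member, -2.8 kcal/mol for the trimethylsilyl member; the difference was -4.1 kcal/mol and becomes -5.6 kcal/mol: a change of 1.5 kcal/mol.

For 242 counted pairs from 211 reactions of the class, the median sizes are 1.8 kcal/mol for the shift of a reaction energy and 0.6 kcal/mol for the change of a difference; in eight pairs out of ten the change stays at 1.3 kcal/mol or less; a lower member can be named in the gas phase in 177 pairs: in the conductor-like model of acetonitrile the same member is lower in 161, the other in 1, and the call is too close in 15; this pair is one of the pairs counted for the class.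

If a pair is a new one of this class, take the difference as it stands in the gas phase and use that value in the conductor-like model of acetonitrile: eight pairs out of ten stay within 1.3 kcal/mol; of the 177 ranked pairs the ranking survives in 161; a difference changes by 0.6 kcal/mol in the median, a reaction energy on its own shifts by 1.8 kcal/mol: at least twice as much; the 1.3 kcal/mol reflects how the differences scatter, not how accurate the continuum model is.

This pair: a change of 1.5 kcal/mol in the difference, outside the 1.3 kcal/mol that covers eight pairs in ten; the ranking is the same both times: the trimethylsilyl member lies lower in the gas phase and in the conductor-like model of acetonitrile.

How often such an estimate holds was counted on some computed cases of the class; for further cases it may hold less often.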